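I start with the anion as drawn, `O=[N+:2]([O-])[C:6]1([C:5](=[O:8])[O-:9])CC(Cl)(Cl)C1`, at the reactant end of the path. The ring is made of four carbon atoms. One ring carbon carries two chlorines. C6 sits across the ring from that carbon and is bonded to two methylene groups. It holds two groups outside the ring: the nitro group through N2, and the carboxylate carbon C5. C5 carries O8 and O9, and the carboxylate bears a formal minus charge. N2 has a formal plus charge, with a formal minus on one of its two oxygens.

The whole change as drawn is `O=[N+:2]([O-])[C:6]1([C:5](=[O:8])[O-:9])CC(Cl)(Cl)C1>>[O:8]=[C:5]=[O:9].[O-][N+:2]([O-])=[C:6]1CC(Cl)(Cl)C1`. As drawn, from left to right, this step is a loss of carbon dioxide from a nitroacetate anion. On the right stand carbon dioxide, `O=C=O`, and the ring with C6 now double-bonded to N2, `[O-][N+:2]([O-])=[C:6]1CC(Cl)(Cl)C1`. N2 there carries two oxygens, each with a formal minus charge. Carbon dioxide is neutral as drawn, so the net charge sits on the ring fragment.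

One bond breaks, C5-C6. In the drawing, O9-C5 rises to a double bond, C6-N2 rises to a double bond, and the double bond from N2 to one of its oxygens drops to a single bond. The drawing names these bonds; how high the climb is and where its top lies take a calculation. Unless something else is named, barriers are counted from the minimum at the reactant end of the path and given in electronic energy, in a conductor-like polarizable continuum model of water, at B3LYP-D3(BJ)/ma-def2-SVP (with p functions on hydrogen); the geometries were optimised in that medium too. Charges are IAO charges and bond orders are Wiberg bond orders in the IAO basis.

Now to the path, read from the reactant side. Along the path the bonds change in one stage. At what place on the path is C5-C6 half changed? C5-C6 is half changed at 44% of the stretch of the path in which the bonds change. The bond to watch next is C5-C6, the link between C6 and the carboxylate carbon. 51% into the stretch of the path in which the bonds change, the electronic energy at B3LYP-D3(BJ)/ma-def2-SVP (with p functions on hydrogen) in a conductor-like polarizable continuum model of water stands at 12.7 kcal/mol above the minimum at the reactant end of the path; C5-C6 is 2.15 Å long (bond order 0.34).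

Where does the transition state lie? The transition state is reached at 67% of the stretch of the path in which the bonds change. How high is that top? The calculation puts the climb at a barrier of 13.6 kcal/mol at B3LYP-D3(BJ)/ma-def2-SVP (with p functions on hydrogen) in a conductor-like polarizable continuum model of water, in electronic energy, above the minimum at the reactant end of the path. Beside it stands a barrier of 17.0 kcal/mol at ωB97M-V/def2-TZVP//B3LYP-D3(BJ)/ma-def2-SVP (with p functions on hydrogen) in a conductor-like polarizable continuum model of water, in electronic energy, above the minimum at the reactant end of the path. How far has C5-C6 changed at that top? At the transition state the breaking bond stands at 76% of its change in bond order; under 40% counts as early and over 60% as late, so it is late; the per cent of the stretch measures something else, the place on the way.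

Beyond the top, the bond to read is again C5-C6. 76% into the stretch of the path in which the bonds change, the electronic energy at B3LYP-D3(BJ)/ma-def2-SVP (with p functions on hydrogen) in a conductor-like polarizable continuum model of water stands at 13.3 kcal/mol above the minimum at the reactant end of the path; C5-C6 is 2.40 Å long (bond order 0.14). The point at 76% of that stretch is not the path's end: its energy stands 3.7 kcal/mol above the minimum at the product end of the path. For the step as a whole, the calculation finds a 9.6 kcal/mol reaction energy at B3LYP-D3(BJ)/ma-def2-SVP (with p functions on hydrogen) in a conductor-like polarizable continuum model of water, in electronic energy, between the minima at the two ends of the path.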